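For `O=[C:9](O)[O:8][CH2:2][O:6]O>>[O:8]=[CH2:2].O=[C:9](O)[O:6]O`, where C9-O6 has to form and C9-O8 and C2-O6 have to break, what do the structures show, how far is the barrier of this step corrected, and what margin does a further step of its class call for? The bonds that change in this step: a carbon-oxygen bond forms, two carbon-oxygen bonds break and a carbon-oxygen single bond becomes a double bond; the members of its class, steps that start from one molecule, drawn from two public data sets and recomputed here, share this pattern. For the class it counts which bonds change and which of them share an atom, nothing else in the molecule; no member has more than 10 non-hydrogen atoms. The reactant, `O=[C:9](O)[O:8][CH2:2][O:6]O`, is a single open-chain molecule, a monoester of carbonic acid, and its backbone runs C9, O8, C2, O6. C9 is a carbonyl carbon that bears a doubly bonded oxygen and a hydroxyl group beside O8. C2 is a methylene carbon, with two hydrogens, bonded to O8 and O6. O6 is the inner oxygen of a hydroperoxy group, bonded to C2 on one side and to a hydroxyl oxygen on the other. The molecule as drawn has no formal charge. The changing bonds meet pairwise: two at C9, two at C2, two at O8 and two at O6. At the saddle point these four reacting atoms form a ring of four atoms. C2-O8 rises to a double bond. One molecule gives two neutral products. `[O:8]=[CH2:2]` is formaldehyde, with C2 now doubly bonded to O8. `O=[C:9](O)[O:6]O` is a peroxy acid, in which O6 is the new neighbour of C9.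

The two barriers are taken from the minimum at the reactant end of the path; one level serves throughout, B3LYP-D3(BJ)/def2-SVP, for geometries and harmonic frequencies too; free energies are for an ideal gas at 1 atm, 298.15 K; in this class one molecule passes through the saddle point. A free energy of activation holds more than the electronic barrier: the changes in zero-point energy and thermal enthalpy, and the entropy change times minus the temperature. This step's barrier: 56.2 kcal/mol in electronic energy, 53.4 kcal/mol in free energy; the correction is -2.8 kcal/mol. Counted over 110 of the class's steps, the correction has a median of -2.1 kcal/mol; the middle four fifths reach from -3.4 kcal/mol to -0.9 kcal/mol; the step told here lies inside that range. To estimate a further step of this class, take 2.1 kcal/mol off its electronic barrier and expect to be within 1.3 kcal/mol, as for at least four in five counted steps. Checked on this step itself: 54.1 kcal/mol from the rule, 53.4 kcal/mol from the calculation, a distance of 0.7 kcal/mol, inside the margin.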